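`C/[N:5]=[C:8](\C)[O:1][C:9](=O)C1CC1`

Take the bonds that have to be made and broken at N5, O1 and C9 in `C/[N:5]=[C:8](\C)[O:1][C:9](=O)C1CC1>>C[N:5]([C:8](C)=[O:1])[C:9](=O)C1CC1`. As drawn, from left to right, this step is a Mumm rearrangement. What do you have on the left? You have one molecule, with C8 and C9 joined through O1. C8 bears a methyl group, a double bond to N5 and a single bond to O1. N5 bears a methyl group and has C8 as its other neighbour. And C9? It is an acyl carbon: it bears a carbonyl oxygen, O1 and a cyclopropyl group. That cyclopropyl group is a ring of three carbons, and it is drawn intact on both sides. One molecule goes in, one molecule comes out, and every atom is drawn neutral on both sides. Which bond forms? N5-C9 forms. Which bond breaks? O1-C9 breaks, so C9 exchanges O1 for N5 as a partner and keeps its carbonyl oxygen and its cyclopropyl group. What happens between C8 and its two neighbours? In the same step, C8-N5 drops to a single bond and C8-O1 rises to a double bond. What is new on the right? N5 now bears three carbons: its methyl group, C8 and C9. C8 is now a carbonyl carbon, with O1 as its oxygen and its methyl group in place. The product is an imide, with N5 between two carbonyl carbons. Gas phase, electronic energies, barriers from the reactant at its lowest located minimum; the geometries come from B3LYP-D3(BJ)/def2-SVP. 23.5 kcal/mol at M06-2X/def2-TZVP, 20.8 kcal/mol at ωB97M-V/def2-TZVP: this step's barrier moves by -2.7 kcal/mol between the two. Eight of ten of the 39 steps of its class computed alike show a move between -2.9 kcal/mol and -2.1 kcal/mol, with a median of -2.5 kcal/mol: this step lies inside that span. Add the class's median to a barrier at M06-2X/def2-TZVP: in eight of ten or more of these steps the sum lay within 0.4 kcal/mol of the barrier at ωB97M-V/def2-TZVP; on a next step of the class allow for as much. On this step itself 23.5 kcal/mol with the median added gives 21.0 kcal/mol, 0.2 kcal/mol from the 20.8 kcal/mol at ωB97M-V/def2-TZVP: within that allowance.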